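`CC(=O)[C:4]1=[C:10](C)[N:3](c2ccccc2)[C:7](=[O:6])[C:9]1=[O:1]`

Let us put the ring on the board and read it slowly. The starting molecule is a five-membered ring with one nitrogen in it. N3 carries the phenyl group and stands between C10 and C7. C7 bears the carbonyl oxygen O6, and its neighbour C9 bears the carbonyl oxygen O1. So two carbonyl carbons stand side by side in the ring. C4 carries the acetyl group, C10 carries the methyl group, and C4 and C10 share the ring's carbon-carbon double bond.

Here is the whole change as drawn: `CC(=O)[C:4]1=[C:10](C)[N:3](c2ccccc2)[C:7](=[O:6])[C:9]1=[O:1]>>CC(=O)[C:4](/[C:10](C)=[N:3]/c1ccccc1)=[C:9]=[O:1].[C-:7]#[O+:6]`. As drawn, from left to right, this step is a loss of carbon monoxide from a pyrrole-2,3-dione to an imidoylketene.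

We read the two sides against each other. N3-C7 and C7-C9 break, and that frees C7 with O6 as the small molecule on the right. C4-C10 drops to a single bond. N3-C10 rises to a double bond, C9-C4 rises to a double bond, and C7-O6 rises to a triple bond. The right-hand side therefore shows an open chain: the phenyl group stays on N3, the methyl group stays on C10, the acetyl group stays on C4, and C9 with O1 forms the ketene end.

Two conventions go on the board now. For the heights, energies are given in electronic energy at B3LYP-D3(BJ)/def2-SVP in the gas phase, unless something else is named, and a barrier is counted from the minimum at the reactant end of the path. For the bonds, by bond order is meant the Wiberg bond order in the IAO basis.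

We start with C7 and its two ring bonds. At 1% of the stretch of the path in which the bonds change the electronic energy at B3LYP-D3(BJ)/def2-SVP in the gas phase is 8.9 kcal/mol above the minimum at the reactant end of the path, with N3-C7 at 1.46 Å (bond order 1.00), C7-C9 at 1.67 Å (0.81).

Where does the transition state lie? The transition state lies at 61% of the stretch of the path in which the bonds change.

How high is that saddle point? The climb comes out as a 45.3 kcal/mol barrier in electronic energy above the minimum at the reactant end of the path at B3LYP-D3(BJ)/def2-SVP in the gas phase, with a 42.1 kcal/mol barrier in electronic energy above the minimum at the reactant end of the path at ωB97M-V/def2-TZVP//B3LYP-D3(BJ)/def2-SVP in the gas phase beside it.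

How far have the bond changes come at the transition state? Judged by how far the bond changes have come at the transition state, 77% on average (under 40% early, over 60% late), the transition state is late; the per cent of the stretch says where it lies on the way, which is another measure.

For the shape of the profile, the path runs in two stages through a single transition state, with no minimum between them.

Now we go back to C7 and the same two bonds, N3-C7 and C7-C9. At 76% of the stretch of the path in which the bonds change the electronic energy at B3LYP-D3(BJ)/def2-SVP in the gas phase is 44.3 kcal/mol above the minimum at the reactant end of the path, with N3-C7 at 2.33 Å (bond order 0.17), C7-C9 at 2.48 Å (0.11).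

The point at 76% of that stretch is not the path's end: its energy stands 9.5 kcal/mol above the minimum at the product end of the path. The step as a whole carries a reaction energy of 34.8 kcal/mol in electronic energy between the minima at the two ends of the path at B3LYP-D3(BJ)/def2-SVP in the gas phase. B3LYP-D3(BJ)/def2-SVP puts this step's reaction energy too high: on the same geometries ωB97M-V/def2-TZVP gives +25.9 kcal/mol.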